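`[Ru:2]<-1(<-[CH2:4]=[CH:1]1Cn1cc(C#N)c2c1ncc(c2)C#N)(=[CH:3]c1ccc(F)cc1)([Cl])([Cl])<-[C]1N(c2c(C)cc(cc2C)C)C=CN1c1c(C)cc(C)cc1C`

The allyl group on the ring nitrogen of the azaindole, which carries a cyano group on each of its rings, is your organic partner, and its alkene C1-C4 sits side-on on Ru2. You asked what that alkene does to the metal carbene, and the answer lies in this step, from the ruthenium benzylidene alkene complex to its ring product:

`[Ru:2]<-1(<-[CH2:4]=[CH:1]1Cn1cc(C#N)c2c1ncc(c2)C#N)(=[CH:3]c1ccc(F)cc1)([Cl])([Cl])<-[C]1N(c2c(C)cc(cc2C)C)C=CN1c1c(C)cc(C)cc1C>>[Ru:2]1([Cl])(<-[C]2N(c3c(C)cc(cc3C)C)C=CN2c2c(C)cc(C)cc2C)([C@H:1]([CH2:4][C@@H:3]1c1ccc(F)cc1)Cn1cc(C#N)c2cc(C#N)cnc21)[Cl]`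

What happens here is a cycloaddition of a bound alkene to a ruthenium-carbon double bond. In the starting complex Ru2 carries a dimesityl imidazolylidene carbene and two chloride ligands. The benzylidene carbon on the metal is C3, and it carries a para-fluorophenyl group. As drawn, C3-C4 forms; the side-on hold of the alkene gives way to a bond from C1 to Ru2. After the step Ru2, C1, C4 and C3 form a ring, with the azaindolylmethyl arm on C1 and the fluorophenyl group on C3, while the carbene and the chlorides stay on Ru2. Behind both energies and geometries stands OrbMol v2 (a neural network potential); OrbMol v2 approximates ωB97M-V/def2-TZVPD, and a small network taught at this level on similar steps corrected energies and geometries alike.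

The drawing leaves the shape and the energy open. How far apart are C3 and C4 in the transition structure? Does the alkene bond stretch on the way there? What happens to the Ru2-C3 bond? Where does C4 end up relative to the metal? What does the passage cost in each direction?

The complex was taken as a singlet at all three points. Take the forming bond first: C3-C4 runs from 2.13 Å at the saddle to 1.59 Å after the step. C1-C4 moves from 1.36 Å through 1.41 Å at the saddle to 1.58 Å. On the metal side, at the saddle point Ru2-C3 reads 1.86 Å; it is 1.83 Å before the step and 1.96 Å after the step. Ru2-C1 goes from 2.11 Å at the saddle to 1.94 Å after the step. The angle C3-Ru2-C1 runs from 113° through 98° in the transition structure to 88°. Ru2-C4 is 2.27 Å at the saddle and 2.20 Å after the step. At the end C4 touches Ru2, though no bond is drawn.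

Now the energies. Counting starts at the starting form, in gas-phase electronic energy. The path crosses a saddle point 2.3 kcal/mol above the start. The path started from a single starting conformer. The same profile gives 5.2 kcal/mol for the reverse step. The step ends 2.9 kcal/mol below its start. In one direction, forward or back, the barrier is near the method's error. Zero-point energy is left out of the electronic energies.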